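Which bonds have to be made and broken among the named atoms of `[CH3:6][OH:7].c1ccc(/[N:5]=[CH:9]/c2ccncc2)cc1>>[CH2:6]=[O:7].c1ccc([NH:5][CH2:9]c2ccncc2)cc1`? As drawn, from left to right, this step is an uncatalysed transfer of two hydrogens from an alcohol to an imine.

Two bonds form: H6-C9 and H7-N5. Two bonds break: H6-C6 and O7-H7. C6-O7 rises to a double bond, and C9-N5 drops to a single bond.

What does the alcohol bring to the step? It is methanol, `[CH3:6][OH:7]`. Its carbon, C6, bears three hydrogens and a single bond to O7. H6 is one of those three hydrogens, and the other two stay on C6 throughout. O7 bears H7, the hydrogen of the hydroxyl group.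

What does the imine bring? In `[CH:9](=[N:5]\c1ccccc1)/c1ccncc1`, a double bond joins C9 to N5. N5 bears a phenyl ring and has no hydrogen. C9 bears one hydrogen and a pyridine ring, attached through the ring carbon opposite the ring nitrogen. Both rings have six atoms, and neither holds a reacting atom.

Where does each hydrogen go? H6 passes from carbon to carbon, from C6 to C9. H7 passes from oxygen to nitrogen, from O7 to N5.

What comes out? Two molecules leave the step. One is formaldehyde, `[CH2:6]=[O:7]`, in which O7 now bears no hydrogen and C6 keeps its two remaining hydrogens. The other is the secondary amine `c1ccc([NH:5][CH2:9]c2ccncc2)cc1`, in which N5 now bears a hydrogen and C9 is a methylene carbon between the amine nitrogen and the pyridine ring.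

Both barriers are electronic energies in the gas phase, counted from the separated molecules, on geometries from B3LYP-D3(BJ)/def2-SVP. Between M06-2X/def2-TZVP and ωB97M-V/def2-TZVP this step's barrier moves by -0.7 kcal/mol: from 31.2 kcal/mol to 30.5 kcal/mol. The 50 steps of its class computed alike show -0.2 kcal/mol in the median for that change, eight of ten between -0.7 kcal/mol and +0.2 kcal/mol: this step lies at the lower edge of that span. A small median move, -0.2 kcal/mol: what counts on a next step of this class computed alike is the allowance, 0.5 kcal/mol around the barrier at M06-2X/def2-TZVP with the median added: it held in eight of ten or more of these steps. For this step the sum is 31.0 kcal/mol and the barrier at ωB97M-V/def2-TZVP 30.5 kcal/mol: 0.5 kcal/mol apart, within the allowance; without the median added the miss is 0.7 kcal/mol; this step is itself among the 50 steps counted.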